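At the reactant end of the path, before any bond has started to change, two molecules are present, and the reaction as drawn is `c1ccc([N+:2](=[CH2:1])[O-:8])cc1.NC(=O)[CH:3]=[CH2:5]>>NC(=O)[C@H:3]1[CH2:1][N:2](c2ccccc2)[O:8][CH2:5]1`. The step drawn here, read from left to right, is a 1,3-dipolar cycloaddition of a nitrone to an alkene. The nitrone is `C=[N+]([O-])c1ccccc1`, the alkene is `C=CC(N)=O`, and the product is `NC(=O)[C@@H]1CON(c2ccccc2)C1`.

Three atoms of the nitrone react or carry the reacting unit: the methylene carbon C1, the nitrogen N2 and the oxygen O8. C1 carries two hydrogens and is double-bonded to N2. N2 carries a formal positive charge and has a phenyl ring attached directly to it. O8 is bonded to N2 alone and carries a formal negative charge. In the alkene, the reacting atoms are C3 and C5, joined by the double bond. C5 is a terminal methylene carbon with two hydrogens and no other group. C3 carries one hydrogen and a primary carboxamide group, attached through its carbonyl carbon, and the amide nitrogen carries two hydrogens. Among the reacting atoms, N2 bears the phenyl ring and C3 bears the carboxamide group, while C1 and C5 bear hydrogens alone.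

Two bonds form in this step. C1-C3 forms between the methylene carbon of the nitrone and the substituted carbon of the alkene. O8-C5 forms between the oxygen of the nitrone and the terminal carbon of the alkene. C1-N2 drops to a single bond, and C3-C5 drops to a single bond. No bond is drawn as breaking: N2 remains attached to O8, and both formal charges are gone in the product.

The product is a saturated ring of five members, with one nitrogen, one oxygen and three carbons. Going round it, N2 is joined to C1, C1 to C3, C3 to C5, C5 to O8, and O8 back to N2. The phenyl ring stays on N2. The carboxamide group stays on C3, which is a stereocentre in the product and is bonded to neither ring heteroatom. The path was followed down to both ends from a transition state of exo shape, with the carbonyl group of the carboxamide s-trans to the reacting C3-C5 double bond.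

At B3LYP-D3(BJ)/def2-SVP in the gas phase: electronic energies, counted from the complex of the two partners; a bond's progress is the share made of its change in Wiberg bond order between the path's two ends. 13.7 kcal/mol up to the saddle point, -24.5 kcal/mol from end to end of the path. The saddle point has C1-C3 at 2.23 Å (bond order 0.36) and O8-C5 at 2.08 Å (bond order 0.36). At the saddle point the two forming bonds have come 37% of their way on the mean; its class, 415 steps computed alike, has a median of 39%, with eight of ten from 30% to 42%: this step lies inside that span. These steps split at their median reaction energy, -20.9 kcal/mol: the more downhill half has its saddle points at a median of 37%, the other half at 41%: in this class the bonds have come less far at the saddle points of the more downhill steps; this step is of the more downhill half. Three classes computed alike, in the order of their median reaction energies, each with that median and with the median of how far the bonds have come at its saddle points: a retro-Diels-Alder loss of dinitrogen from the bicyclic adduct of an azine and an alkene, 196 steps: -35.2 kcal/mol, 39%; this step's class, 415 steps: -20.9 kcal/mol, 39%; a cheletropic loss of sulfur dioxide from a 3-sulfolene to a diene, 408 steps: +1.1 kcal/mol, 54%. At the more reliable ωB97M-V/def2-TZVP the median reaction energy for the cheletropic loss of sulfur dioxide from a 3-sulfolene to a diene would be about +14 kcal/mol in place of +1.1 kcal/mol.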